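Question: from the structures of `[H]/[N:1]=[C:6](\C)O.CC[NH:4][OH:7]>>CC[N:4]=[O:7].C[CH:6](O)[NH2:1]`, how high is the barrier of this double hydrogen transfer, and what does its transition state look like?

On seeing the structures, the forecaster pictured two hydrogens leaving one molecule at once and landing on the carbon-nitrogen double bond of the other. As drawn, C6-H4 forms while H4-N4 breaks, and N1-H7 forms while H7-O7 breaks. The reacting atoms close a ring of six atoms at the transition state. To fix the names, partner A is `CC[NH:4][OH:7]`, which bears O7, N4, H7 and H4, and partner B is `[H]/[N:1]=[C:6](\C)O`, which bears N1 and C6.

The forecaster reasoned that the hydrogen going to nitrogen would behave like a proton and that the hydrogen going to carbon would behave like a hydride. It reasoned that the hydroxyl group on C6 would push electron density into the double bond, so N1 should accept a proton readily while C6 should be a reluctant acceptor of hydride. The forecaster concluded that this reluctance would keep the barrier up. It thought that making a nitroso group from a hydroxylamine would be no easy move in energy, so the step should be about thermoneutral or somewhat costly, and the transition state was expected to lie in the middle of the path. On the lengths, the forecaster judged the transfer from oxygen to nitrogen to be the easier motion and expected the breaking bond at oxygen to be only moderately stretched. The transfer to carbon was expected to trail, and the forecaster assumed that the bond from nitrogen to hydrogen would need the greater stretch.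

Now the calculation, beginning with the geometry. Partner A starts with H4-N4 measuring 1.02 Å at the reactant end of the path, and the optimised saddle point has H4-N4 measuring 1.20 Å at the transition state. On this bond, the forecast of 1.35 Å for H4-N4 is 0.15 Å longer than the calculated value and counts as a hit. The other hydrogen of partner A sets out from H7-O7 measuring 0.98 Å at the reactant end of the path, and at the saddle point one finds H7-O7 measuring 1.60 Å at the transition state. The forecast of 1.20 Å for H7-O7 is 0.40 Å shorter than the calculated value. The guess that H4-N4 would need the greater stretch does not hold, since H7-O7 is stretched more. On the side of partner B the two new bonds appear as C6-H4 measuring 1.45 Å and N1-H7 measuring 1.08 Å.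

The next question is how far each bond has come. For what follows, the bond orders are of Wiberg's kind, in the IAO basis and the charges are IAO charges, at B3LYP-D3(BJ)/def2-SVP. For the hydrogen that travels between oxygen and nitrogen, H7-O7 stands at 81% of its change in bond order at the transition state, and N1-H7 stands at 80% of its change in bond order. For the hydrogen bound for carbon, H4-N4 stands at 36% of its change in bond order, and C6-H4 stands at 35% of its change in bond order. Over the whole set, the four forming and breaking bonds have made 58% of their change in bond order on average, with a synchronicity of 0.74 at the transition state. As to where the saddle point lies on the path, the blind forecast that the transition state would be central holds: the saddle point is central.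

What remains is the energy. By convention, energies are given in electronic energy at M06-2X/def2-TZVP//B3LYP-D3(BJ)/def2-SVP in the gas phase, unless something else is named, and a barrier is counted from the complex of the two partners. The step as a whole comes with an 18.8 kcal/mol reaction energy in electronic energy between the minima at the two ends of the path at M06-2X/def2-TZVP//B3LYP-D3(BJ)/def2-SVP in the gas phase. At this level and between these minima, the step is further uphill than the forecaster expected. A second functional on the same geometries yields a barrier of 49.0 kcal/mol in electronic energy above the complex of the two partners at ωB97M-V/def2-TZVP//B3LYP-D3(BJ)/def2-SVP in the gas phase. The answer to the question asked is a barrier of 49.4 kcal/mol in electronic energy above the complex of the two partners at M06-2X/def2-TZVP//B3LYP-D3(BJ)/def2-SVP in the gas phase. For the height of the climb, the blind forecast of 29.0 kcal/mol for the barrier in electronic energy above the complex of the two partners at M06-2X/def2-TZVP//B3LYP-D3(BJ)/def2-SVP in the gas phase lies 20.4 kcal/mol under the calculated value.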